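A: Take `COC[C:2]#[N+:4][N-:7][C:5](C1CC1)=[O:1]>>COC[c:2]1[n:4][n:7][c:5](C2CC2)[o:1]1`: C2-O1 has to form, and the drawing breaks nothing.

B: What sits on the reacting atoms?

A: C2 carries a methoxymethyl group and is triple-bonded to N4. C5 carries a cyclopropyl group, is double-bonded to O1 and single-bonded to N7. N4 bears the formal plus charge, N7 the formal minus.

A: As drawn, from left to right, this step is a ring closure of an N-acyl nitrile imine to a 1,3,4-oxadiazole.

B: The open chain closes to a five-membered ring. What else has to shift?

A: On the left, C2-N4 is triple, C5-O1 double and N7-C5 single. On the right, all three are ring bonds.

B: How far apart are C2 and O1 at the saddle point, and how far has each bond moved there?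

A: For the bonds, the bond orders are of Wiberg's kind, in the IAO basis and the charges are IAO charges, at B3LYP-D3(BJ)/def2-SVP. The optimised structure has C2-O1 at 2.31 Å at the transition state, set against C2-O1 at 1.37 Å at the product end of the path. The forming bond has a bond order of 0.21 for C2-O1 at the transition state, and C2-O1 has made 16% of its change in bond order.

B: And the three ring bonds you named that already exist?

A: The calculation has a bond order of 2.23 for C2-N4, a bond order of 1.62 for C5-O1 and a bond order of 1.19 for N7-C5.

B: Where does that place the saddle point on the path?

A: The saddle point is early, and along the path the bonds change in one stage.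

B: How do the charges on O1 and C2 stand as the two atoms meet?

A: The oxygen shows O1 with a charge of -0.48 e at the reactant end of the path, beside O1 with a charge of -0.46 e at the transition state. The carbon shows C2 with a charge of 0.03 e at the reactant end of the path, beside C2 with a charge of 0.13 e at the transition state.

B: How high is the climb?

A: For the energies, unless something else is named, an energy here is a free energy (harmonic, 1 M) at ωB97M-V/def2-TZVP on geometries from B3LYP-D3(BJ)/def2-SVP in the gas phase and a barrier is counted from the minimum at the reactant end of the path. The ring closure has a 4.3 kcal/mol barrier in free energy (harmonic, 1 M) above the minimum at the reactant end of the path at ωB97M-V/def2-TZVP//B3LYP-D3(BJ)/def2-SVP in the gas phase.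

B: And where does the step end?

A: The step closes with a reaction energy that comes to -37.1 kcal/mol in free energy (harmonic, 1 M) between the minima at the two ends of the path at ωB97M-V/def2-TZVP//B3LYP-D3(BJ)/def2-SVP in the gas phase.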